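Groups at the reacting atoms, straight from the drawing of `CC[CH:8](N)[NH:9][CH3:7]>>CC[C-:8](N)[NH+:9]=[CH2:7].[H][H]`: C8 carries an ethyl group, an amino group, H8 and N9, and N9 carries one hydrogen of its own and the methyl carbon C7, which holds H7. In this step a hydrogen-hydrogen bond forms, two carbon-hydrogen bonds break and a carbon-nitrogen single bond becomes a double bond; the steps of its class, steps that start from one molecule, taken from two public data sets and computed anew, all share this pattern of bonds between the same elements. The class takes in which changing bonds share an atom and leaves out all else in a structure; in size the members go up to 7 non-hydrogen atoms. The reactant is a single neutral molecule, a geminal diamine: two nitrogens sit on C8, one in a primary amino group, the other being N9 with its methyl group. C8 and C7 are both bound to N9, which puts H8 and H7 on the two carbons flanking one nitrogen. Two bonds break, C8-H8 and C7-H7, and one new bond forms, H8-H7, and those two hydrogens leave as molecular hydrogen. The other product is one molecule with two formal charges: C7 is now a methylene end doubly bound to N9, N9 bears the positive charge and its one hydrogen, and C8, stripped of H8, bears the negative charge beside its amino and ethyl groups. The two charges stand on neighbouring atoms, C8 and N9, and cancel to a neutral species. Geometries from B3LYP-D3(BJ)/def2-SVP; on them electronic energies in the gas phase, barriers from the minimum at the reactant end of the path. +8.5 kcal/mol: by so much this step's barrier moves from B3LYP-D3(BJ)/def2-SVP, 60.8 kcal/mol, to ωB97M-V/def2-TZVP, 69.3 kcal/mol. That move has a median of +8.4 kcal/mol in its class (49 steps computed alike) and runs from +6.3 kcal/mol to +10.4 kcal/mol in eight of ten: this step lies inside that span. What carries over to a next step computed alike is the barrier at B3LYP-D3(BJ)/def2-SVP plus the class's median, with an allowance of 2.1 kcal/mol, as an estimate of the barrier at ωB97M-V/def2-TZVP: it held in eight of ten or more of these steps. This step's own two misses: 8.5 kcal/mol with nothing added, 0.1 kcal/mol with the median added (69.2 kcal/mol against 69.3 kcal/mol); the second is within the allowance. This step belongs to the 49 steps counted.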